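`C[C:2]1(C)[CH:4]=[C:6](c2cc(F)cc(F)c2)[CH:8]=[CH:5][S:3]1>>C[C:2](C)=[CH:4]/[C:6](c1cc(F)cc(F)c1)=[CH:8]\[CH:5]=[S:3]`

`CCOC(=O)[C:6]1=[CH:4][C:2](C)(C)[S:3][CH:5]=[CH:8]1>>CCOC(=O)/[C:6]([CH:4]=[C:2](C)C)=[CH:8]/[CH:5]=[S:3]`

As drawn, from left to right, either reaction is a six-electron ring opening of a 2H-thiopyran, in which the bond from sulfur to the saturated ring carbon breaks, to an open-chain thiocarbonyl compound with a cis middle double bond.

Same in both reactions: the ring and every atom that takes part. Each reactant is a six-membered ring with one sulfur atom and five carbons. Reading round it from sulfur gives S3, C2, C4, C6, C8, C5 and back to S3. C2 is the saturated carbon and carries two methyl groups, while C4, C8 and C5 each carry one hydrogen. The ring's double bonds are drawn at C4-C6 and C8-C5.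

The one bond that breaks is S3-C2, and no new bond forms between atoms that were apart. The rest is a reshuffle of the drawn double bonds: S3-C5 rises to a double bond, C2-C4 rises to a double bond, C6-C8 rises to a double bond, C4-C6 drops to a single bond and C8-C5 drops to a single bond.

The one change is the group on C6. In the 3,5-difluorophenyl member it is a benzene ring joined to C6 through a ring carbon, with fluorine on both positions meta to that carbon. In the ethoxycarbonyl member it is an ester group joined to C6 through its carbonyl carbon. C6 stands opposite S3 in the ring, two bonds from C2 and three from S3. Its drawn double bond shifts from C4 to C8, and it keeps the same three neighbours.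

Each product is an open chain: S3 double-bonded to C5 at one end, C2 with its two methyl groups at the other, and the group on C6 in the middle.

For either member a barrier is the height above the reactant at its lowest located minimum; the kind of energy and the medium stay the same throughout: electronic energy, in the gas phase; at 1.0 kcal/mol or less a gap counts as too close to call; the geometries come from B3LYP-D3(BJ)/def2-SVP for both levels.

At M06-2X/def2-TZVP the barrier is 28.8 kcal/mol for the 3,5-difluorophenyl member and 30.9 kcal/mol for the ethoxycarbonyl member; the gap is 2.1 kcal/mol, and the lower barrier is the 3,5-difluorophenyl member's.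

For the 3,5-difluorophenyl member the barrier at ωB97M-V/def2-TZVP is 30.2 kcal/mol, for the ethoxycarbonyl member it is 32.3 kcal/mol; the 3,5-difluorophenyl member's is the lower by 2.1 kcal/mol.

The change from M06-2X/def2-TZVP to ωB97M-V/def2-TZVP moves the 3,5-difluorophenyl member's barrier by +1.4 kcal/mol and the ethoxycarbonyl member's by +1.4 kcal/mol: taken as the ethoxycarbonyl member's barrier less the 3,5-difluorophenyl member's, the gap is +2.1 kcal/mol before the change and after, the same to the tenth.

Among 263 counted pairs that 242 reactions of the class form, by size, the median move is 1.2 kcal/mol for a barrier and 0.2 kcal/mol for a gap, and eight gaps of ten move by 0.4 kcal/mol or less; 154 of the pairs have a gap that is called at M06-2X/def2-TZVP: at ωB97M-V/def2-TZVP the order is kept in 148 of these, turned round in none and too close to call in 6; this pair is among those counted.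

As for a further pair of this class, carry the gap over from M06-2X/def2-TZVP to ωB97M-V/def2-TZVP unchanged and allow 0.4 kcal/mol, which covers eight cases of ten; against a gap's 0.2 kcal/mol, a barrier's own median move is 1.2 kcal/mol: twice as much or more; how true either level is lies outside these numbers.

With 0.0 kcal/mol, the move of this pair's gap lies within the allowance of 0.4 kcal/mol; the pair's order holds: the 3,5-difluorophenyl member has the lower barrier at M06-2X/def2-TZVP and at ωB97M-V/def2-TZVP.

How often such an estimate holds was counted on some computed cases of the class; for further cases it may hold less often.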